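The question is which bonds change between the named atoms of `FC(F)CC[S@@H+:1][SiH2-:5]>>FC(F)CC[S:1][SiH3:5]`, and what barrier the step carries. In `FC(F)CC[SH+:1][SiH2-:5]` sulfur S1 bears a positive formal charge and three groups: the hydrogen H1, the silicon Si5, and a three-carbon chain joined through a methylene end. The step drawn here, read from left to right, is a shift of a hydrogen from sulfur to silicon in the Lewis adduct of a silylene with a single thiol molecule, the second half of the insertion into the S-H bond, computed in the gas phase. The chain ends in a carbon bearing two fluorines and one hydrogen, two methylene groups away from S1. Si5 bears a negative formal charge and two further hydrogens. The S1-H1 bond breaks and the Si5-H1 bond forms in the same step. In `FC(F)CC[S:1][SiH3:5]` the new bond is Si5-H1: Si5 now bears three hydrogens and S1, with both formal charges gone, bears the chain and Si5. Both barriers are electronic energies in the gas phase, counted from the reactant at its lowest located minimum, on geometries from B3LYP-D3(BJ)/def2-SVP. This step's barrier is 15.1 kcal/mol at B3LYP-D3(BJ)/def2-SVP and 16.6 kcal/mol at B3LYP-D3(BJ)/def2-TZVP: it moves by +1.5 kcal/mol. Computed alike, 141 steps of its class show a median move of +1.1 kcal/mol; eight of ten of those steps lie between +0.3 kcal/mol and +1.5 kcal/mol: this step lies at the upper edge of that span. Take what B3LYP-D3(BJ)/def2-SVP gives for the barrier of a next step computed alike, add the class's median, and the result estimates the B3LYP-D3(BJ)/def2-TZVP barrier within an allowance of 0.8 kcal/mol: eight of ten or more of the counted steps lay inside. Before anything is added, this step's two barriers stand 1.5 kcal/mol apart; the median puts the sum at 16.2 kcal/mol, a distance of 0.4 kcal/mol: within the allowance. This step is itself among the 141 steps counted.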